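`C[SiH:1](C)[C:4](c1ccccc1)=[O:6]`

Si1-O6 has to be made and Si1-C4 has to be broken to get across `C[SiH:1](C)[C:4](c1ccccc1)=[O:6]>>C[SiH:1](C)[O:6][C:4]c1ccccc1`. As drawn, from left to right, this step is a 1,2-shift of silicon from carbon to oxygen in an acylsilane.

The left-hand molecule is an acylsilane with a benzoyl carbon at its centre. C4 is the carbonyl carbon: it is double-bonded to O6 and single-bonded to Si1 and to a phenyl ring. O6 has C4 as its one neighbour. Si1 is a silicon with four neighbours, namely C4, two methyl groups and one hydrogen.

The right-hand molecule is an isomer of the left-hand one, a siloxycarbene. Si1 passes from C4 to O6 and takes its two methyl groups and its hydrogen along. O6 now stands between Si1 and C4, as the oxygen of a silicon-oxygen-carbon chain. C4-O6 drops to a single bond. C4 has two neighbours on this side, O6 and the phenyl ring, and it carries no hydrogen, which makes it the carbene centre as drawn. Si1 has two carbon neighbours here, one oxygen and one hydrogen. Neither molecule carries a formal charge.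

The energies are electronic, in the gas phase; only the level of the energy changes: the geometries are those of B3LYP-D3(BJ)/def2-SVP; by reaction energy is meant the difference between the reactant and the product, each at its lowest located minimum. This step's reaction energy is 30.7 kcal/mol at B3LYP-D3(BJ)/def2-SVP and 24.1 kcal/mol at ωB97M-V/def2-TZVP; that is a shift of -6.6 kcal/mol. Within the class, over 105 counted steps, the median shift is -6.6 kcal/mol and eight of ten fall between -6.9 kcal/mol and -6.3 kcal/mol; this step is among those counted and lies inside that span. On a further step of the class, take 6.6 kcal/mol off the value at B3LYP-D3(BJ)/def2-SVP, and the result estimates its reaction energy at ωB97M-V/def2-TZVP; the margin is 0.3 kcal/mol, as far as that span reaches from the median; the margin tells how well the one level can stand in for the other in this class, not how accurate either is. On this step 30.7 kcal/mol less 6.6 kcal/mol gives 24.1 kcal/mol, which is the value computed at ωB97M-V/def2-TZVP to the tenth.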